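`N#CC[N:3]=[N+:4]=[N-:5].NC(=O)[CH:8]=[CH2:2]`

Two bonds have to be made: N3-C2 forms and N5-C8 forms. The partners are the azide `N#CC[N:3]=[N+:4]=[N-:5]` and the alkene `NC(=O)[CH:8]=[CH2:2]`, and the product is `N#CC[N:3]1[N:4]=[N:5][C@H:8](C(N)=O)[CH2:2]1`. In the azide, N3 carries the cyanomethyl group, N4 is the central nitrogen with the formal positive charge, and N5 is the terminal nitrogen with the formal negative charge. In the alkene, C2 is the methylene end and C8 bears the primary amide group. The substituted nitrogen is thus joined to the unsubstituted carbon, and the terminal nitrogen to the carbon that holds the amide. As drawn, C2-C8 drops to a single bond, N3-N4 drops to a single bond, and a double bond remains between N4 and N5. The product ring counts five atoms, three nitrogens and two carbons, with a stereocentre at the amide-bearing carbon. At the saddle point the reacting atoms N3, N4, N5, C8 and C2 likewise form a ring of five atoms, and the amide carbonyl group is s-cis to the reacting C2-C8 double bond.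

Three things are open. Does the path run through an intermediate, or is there only one climb? Where along the bond changes does the transition state lie, and how high is it? How far apart do the atoms of the two new bonds stand at the reactant end and at the product end of the path?

Two conventions come in at this point. For the energies, barriers are counted from the complex of the two partners; unless something else is named they are given in electronic energy, in the gas phase, at B3LYP-D3(BJ)/def2-SVP. For the bonding, bond orders are Wiberg bond orders in the IAO basis.

On the count of climbs, the path has a single stage.

The walk begins at the reactant end, where the thing to look at is the pair of contacts between the azide termini and the alkene carbons. In the optimised path, 2% into the stretch of the path in which the bonds change, the electronic energy at B3LYP-D3(BJ)/def2-SVP in the gas phase stands at 9.1 kcal/mol above the complex of the two partners; N3-C2 is 2.48 Å long (bond order 0.07), N5-C8 is 2.68 Å long (0.04).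

Next comes the top of the profile, and the question is its place among the bond changes. According to the calculation, the transition state lies at 44% of the stretch of the path in which the bonds change. Here judged by how far the bond changes have come, the transition state is early. The two new bonds can each be followed to the middle of their own change: N3-C2 reaches half of its change at 50% of the stretch of the path in which the bonds change, and N5-C8 reaches half of its change at 57% of that stretch.

The height of the top is the next quantity. The path's own profile yields a barrier in electronic energy above the complex of the two partners at B3LYP-D3(BJ)/def2-SVP in the gas phase that comes to 19.4 kcal/mol. A single-point energy on the same geometries gives a barrier in electronic energy above the complex of the two partners at ωB97M-V/def2-TZVP//B3LYP-D3(BJ)/def2-SVP in the gas phase that comes to 22.2 kcal/mol.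

What remains is the product end, where the ring atoms are to be inspected once again, along with the energy relative to the starting complex. Computed for this end, 98% into the stretch of the path in which the bonds change, the electronic energy at B3LYP-D3(BJ)/def2-SVP in the gas phase stands at 11.4 kcal/mol below the complex of the two partners; N3-C2 is 1.51 Å long (bond order 0.94), N5-C8 is 1.62 Å long (0.89).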